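In `CC(=O)O[C:5]1=[CH:1][CH2:4][N:7]=[N:6][CH2:3]1>>CC(=O)O[C:5]([CH:1]=[CH2:4])=[CH2:3].[N:7]#[N:6]` two bonds have to be broken, C4-N7 and C3-N6, and no two atoms that stand apart in the reactant end up bonded; what has to be made is multiple bonding between neighbours that are already joined. C4-C1 rises to a double bond, C5-C3 rises to a double bond, and C1-C5 drops to a single bond. N6-N7, a double bond as drawn, becomes the triple bond of dinitrogen. The reactant `CC(=O)O[C:5]1=[CH:1][CH2:4][N:7]=[N:6][CH2:3]1` is a six-membered ring: going round it one meets C5, C1, C4, N7, N6 and C3, and C3 is joined back to C5. C5 bears the acetoxy group, C1 bears one hydrogen, and C3 and C4 are methylene carbons, each bound to one of the two nitrogens. C3 is bonded directly to C5, whereas C4 is bonded to C1, so the two carbon-nitrogen bonds stand in different surroundings. The acetoxy group appears on the list of changes nowhere, and its oxygen stays singly bonded to C5 on both sides of the arrow. Once the two carbon-nitrogen bonds are gone, the ring is open and two molecules stand where there was one: dinitrogen, `N#N`, and the open chain `[CH2:4]=[CH:1][C:5](=[CH2:3])OC(C)=O`. That chain keeps the carbons C4, C1, C5 and C3 bonded in this sequence, and the one double bond at its centre in the reactant has given way to two double bonds, each ending in a methylene group. The product is a diene with the acetoxy group on an inner carbon. How high is the pass between these structures?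

Each number in a solvent rests on single points at the gas-phase geometries, in electronic energy at B3LYP-D3(BJ)/def2-SVP, and is set against the gas phase; the barrier is counted from the minimum at the reactant end of the path; up to 0.5 kcal/mol counts as about the same. For the loss of dinitrogen from this ring, the calculation finds a barrier of 10.3 kcal/mol in the gas phase. With the conductor-like model, acetonitrile raises the barrier by 1.6 kcal/mol; toluene raises it by 0.9 kcal/mol. With SMD, acetonitrile raises the barrier by 2.4 kcal/mol; toluene raises it by 1.5 kcal/mol. Between the conductor-like model and SMD the barrier differs most for acetonitrile: by 0.8 kcal/mol, SMD's being the higher. By charge is meant the IAO charge. The labelled atoms, as drawn, are the four carbons C1, C3, C4 and C5 and the two nitrogens N6 and N7; at them C4-N7 and C3-N6 break, C4-C1 and C5-C3 rise to double bonds, C1-C5 drops to a single bond, and N6-N7 becomes a triple bond. The labelled atoms bear about as much charge, whatever its sign, at the transition state as at the reactant end of the path. Of every 100 steps computed alike whose labelled atoms bear about as much charge, signs aside, at the transition state, acetonitrile in the conductor-like model lowers the barrier in 51, leaves it about the same in 33 and raises it in 16: this step is one of the 16 with the higher barrier; in SMD acetonitrile raises this step's barrier.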